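The reactant `C[N+:9](C)(C)[N-:7][C:5](=O)[CH:6]1CC1` carries two neighbouring nitrogen atoms with opposite formal charges. N9 is the positive one and bears three methyl groups. N7 is the negative one, and its other neighbour is the carbonyl carbon C5. C5 bears the carbonyl oxygen and, as its third neighbour, C6. C6 belongs to a cyclopropyl ring and holds one hydrogen.

As drawn, the step is `C[N+:9](C)(C)[N-:7][C:5](=O)[CH:6]1CC1>>C[N:9](C)C.O=[C:5]=[N:7][CH:6]1CC1`. As drawn, from left to right, this step is a Curtius-type rearrangement of an N-acyl aminimide, the carbon group passing from the acyl carbon to nitrogen as the tertiary amine leaves. Reading the two sides against each other, C6-N7 forms, C6-C5 breaks and N7-N9 breaks. C5-N7 rises to a double bond. On the right stand two molecules: the neutral amine, in which N9 keeps its three methyl groups, and a molecule in which N7 sits between C5 and C6. In that second molecule C5 has only N7 and its oxygen as neighbours, with a double bond to each, and the cyclopropyl ring stays on C6.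

Barriers are counted from the minimum at the reactant end of the path; unless something else is named they are given in electronic energy, in the gas phase, at B3LYP-D3(BJ)/def2-SVP. Charges are IAO charges and bond orders are Wiberg bond orders in the IAO basis. The atoms to look at along the path are C6, N7 and N9. 3% into the stretch of the path in which the bonds change, the electronic energy at B3LYP-D3(BJ)/def2-SVP in the gas phase stands at 11.9 kcal/mol above the minimum at the reactant end of the path; C6-N7 is 2.35 Å long (bond order 0.03), C6-C5 is 1.55 Å long (0.91), N7-N9 is 1.62 Å long (0.85).

Where does the transition state lie? The transition state lies at 46% of the stretch of the path in which the bonds change. Judged by how far the bond changes have come at the transition state, 51% on average (under 40% early, over 60% late), the transition state is central; the per cent of the stretch says where it lies on the way, which is another measure.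

How high does it stand? The calculation gives a barrier in electronic energy above the minimum at the reactant end of the path at B3LYP-D3(BJ)/def2-SVP in the gas phase that comes to 34.8 kcal/mol. Beside it stands a barrier in electronic energy above the minimum at the reactant end of the path at ωB97M-V/def2-TZVP//B3LYP-D3(BJ)/def2-SVP in the gas phase that comes to 38.4 kcal/mol.

N7-N9 joins the two charged nitrogen atoms. C6-C5 joins the ring to the carbonyl carbon. C6-N7 is the new bond from the ring to nitrogen. Do these three change together or one after the other? Along the path N7-N9 changes before C6-C5, and along the path C6-N7 lags behind N7-N9. Along the path C6-C5 and C6-N7 change together. In figures, N7-N9 is half changed at 32% of the stretch of the path in which the bonds change; C6-C5 is half changed at 50% of that stretch; C6-N7 is half changed at 55% of that stretch. The path has a single stage.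

The same three bonds are the ones to look at once more, with C6-N7 as the bond that ties the ring to nitrogen. 77% into the stretch of the path in which the bonds change, the electronic energy at B3LYP-D3(BJ)/def2-SVP in the gas phase stands at 10.9 kcal/mol above the minimum at the reactant end of the path; C6-N7 is 1.59 Å long (bond order 0.79), C6-C5 is 1.93 Å long (0.16), N7-N9 is 2.56 Å long (0.01).

At 77% of that stretch the path is not yet at its end: the energy there lies 35.7 kcal/mol above the minimum at the product end of the path. The step has a reaction energy of -24.8 kcal/mol in electronic energy between the minima at the two ends of the path at B3LYP-D3(BJ)/def2-SVP in the gas phase.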